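`c1ccc([C:7]#[N+:8][S-:5])cc1.CCO[C:4](C)=[CH2:6]`

C7-C6 and S5-C4 are the two bonds to make in `c1ccc([C:7]#[N+:8][S-:5])cc1.CCO[C:4](C)=[CH2:6]>>CCO[C@@:4]1(C)[S:5][N:8]=[C:7](c2ccccc2)[CH2:6]1`. Reading the drawing from left to right, C6-C4 drops to a single bond, and C7-N8 goes from the triple bond drawn on the left to the double bond drawn in the ring. The product, `CCO[C@]1(C)CC(c2ccccc2)=NS1`, has a ring of five atoms.

That is the ethoxy member. The methoxy member starts from the same `[S-:5][N+:8]#[C:7]c1ccccc1` and swaps `[CH2:6]=[C:4](C)OCC` for `[CH2:6]=[C:4](C)OC`. The one change is the group on C4, ethoxy in one member and methoxy in the other. This group sits directly on an atom that gains a bond, the new S5-C4 bond. C6, the end of the other new bond on this side, is the neighbour of C4.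

Does one extra carbon out on that oxygen touch the barrier at all? Does the bond at the changed atom come out any different at the transition state, and does the bond at its neighbour? Does the end of the step move?

For the barrier, here the level is ωB97M-V/def2-TZVP//B3LYP-D3(BJ)/def2-SVP in the gas phase, energies are told in electronic energy and a barrier is measured from the separated molecules, save where something else is named. In the calculation, from the methoxy member to the ethoxy member the barrier in electronic energy above the separated molecules at ωB97M-V/def2-TZVP//B3LYP-D3(BJ)/def2-SVP in the gas phase goes up by 1.2 kcal/mol, from 11.9 kcal/mol to 13.1 kcal/mol.

Now to the transition state of each member. How far has S5-C4 come at the changed atom, how far has C7-C6 come beside it, and what charge sits on C7, S5, C6 and C4? How evenly do the two new bonds share the work? By bond order is meant the Wiberg bond order in the IAO basis, by charge the IAO charge, at B3LYP-D3(BJ)/def2-SVP. Setting the two members side by side, the two members are about the same in the mean share of their change in bond order that the two forming bonds have made, the charge on C7, the charge on S5, the charge on C6, the charge on C4 and the synchronicity, all at the transition state. As for the place on the path, the transition state is early in both members.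

The step ends at the closed ring, and there the reaction energy in electronic energy between the separate, relaxed molecules of the two sides at ωB97M-V/def2-TZVP//B3LYP-D3(BJ)/def2-SVP in the gas phase for the methoxy member, -48.3 kcal/mol, and that for the ethoxy member, -48.5 kcal/mol, are about the same.

Back to the barriers for a closing look: the barrier in electronic energy above the separated molecules at B3LYP-D3(BJ)/def2-SVP in the gas phase for the methoxy member, 5.9 kcal/mol, and that for the ethoxy member, 6.4 kcal/mol, are about the same.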